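I take the structures as drawn and read them before anything else. The diene is `C[Si](C)(C)C[C:3]([CH:6]=[CH2:4])=[CH2:7]`. C3 is an internal carbon, and it carries the trimethylsilylmethyl group. C7 is the methylene end attached straight to C3. C4 is the other methylene end, attached to C6, and C6 carries a hydrogen. The other reactant is `N#C[C:2]#[CH:8]`. C2 carries the cyano group. C8 carries a hydrogen. So each molecule has two distinct ends, and I can pair them in two ways.

One pairing is the meta path: `C[Si](C)(C)C[C:3]([CH:6]=[CH2:4])=[CH2:7].N#C[C:2]#[CH:8]>>C[Si](C)(C)C[C:3]1=[CH:6][CH2:4][CH:8]=[C:2](C#N)[CH2:7]1`. There C4-C8 forms and C7-C2 forms, and the product is `C[Si](C)(C)C[C:3]1=[CH:6][CH2:4][CH:8]=[C:2](C#N)[CH2:7]1`. The other pairing is the para path, where C4-C2 forms and C7-C8 forms, and the product is `C[Si](C)(C)C[C:3]1=[CH:6][CH2:4][C:2](C#N)=[CH:8][CH2:7]1`. Two bonds form on each path. The diene changes alike on both: C6-C3 rises to a double bond, and C4-C6 and C3-C7 each drop to a single bond. The triple bond C8-C2 drops to a double bond on both paths. The fork comes down to one thing: which end meets which end.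

What would one expect from the structures alone? The forecaster reasoned that the carbon-silicon bond beside the diene would donate into the π system. It reasoned that the cyano group would pull density from the triple bond. The forecaster thought that the empty orbital of the cyano partner would be polarized toward C8. It argued that the donor on C3 would raise the coefficient of the filled orbital at C7 over C4. The forecaster expected that C7 against C8 and C4 against C2 would give the best orbital match and the best charge complementarity. That pairing would be the para path. The meta path would join the large diene coefficient to the small one of the partner. The forecaster expected that the para path would have the lower barrier.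

Here the level is ωB97M-V/def2-TZVP//B3LYP-D3(BJ)/def2-SVP in the gas phase, energies are told in electronic energy and a barrier is measured from the separated molecules, save where something else is named. Now the barriers. The blind forecast that the para path would have the lower barrier does not hold: the barrier in electronic energy above the separated molecules at ωB97M-V/def2-TZVP//B3LYP-D3(BJ)/def2-SVP in the gas phase on the meta path, 18.3 kcal/mol, and that on the para path, 18.1 kcal/mol, are about the same.

I leave the energies for a moment and go to the geometry. At each transition state the reacting atoms form a ring of six atoms. I need the two forming bonds in that ring. By bond order is meant the Wiberg bond order in the IAO basis, at B3LYP-D3(BJ)/def2-SVP.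

I start on the meta path. Its saddle point has 2.12 Å for C4-C8 and 2.56 Å for C7-C2 at the meta transition state. C4-C8 has made 35% of its change in bond order, and C7-C2 has made 19% of its change in bond order. At the meta transition state, C4-C8 is further along than C7-C2.

I note that and cross to the para path. There the optimised structure has 2.60 Å for C4-C2 and 2.10 Å for C7-C8 at the para transition state. C7-C8 has made 38% of its change in bond order, and C4-C2 has made 16% of its change in bond order. C7-C8 is further along than C4-C2 at the para transition state.

Now I set the two barriers side by side once more. The barrier in electronic energy above the separated molecules at ωB97M-V/def2-TZVP//B3LYP-D3(BJ)/def2-SVP in the gas phase of the para path and that of the meta path lie 0.2 kcal/mol apart, which counts as about the same. The para path and the meta path lie too close to name a winner.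

Where on the path do the saddle points sit? The transition state is early in both paths.

What about the other end of each path? The two products are isomers, with the cyano group on a different ring carbon. The reaction energy in electronic energy between the separate, relaxed molecules of the two sides at ωB97M-V/def2-TZVP//B3LYP-D3(BJ)/def2-SVP in the gas phase on the meta path, -69.4 kcal/mol, and that on the para path, -69.2 kcal/mol, are about the same.

I have one last comparison to make. The barrier in electronic energy above the separated molecules at B3LYP-D3(BJ)/def2-SVP in the gas phase on the meta path, 11.3 kcal/mol, and that on the para path, 10.7 kcal/mol, are about the same.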